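`C[C@@H:9]1[N:2]=[N:8][CH2:3][CH:7]=[C:4]1Cl>>C/[CH:9]=[C:4](\Cl)[CH:7]=[CH2:3].[N:2]#[N:8]`

`C[Si](C)(C)C[C:4]1=[CH:7][CH2:3][N:8]=[N:2][C@@H:9]1C>>C[Si](C)(C)C/[C:4](=[CH:9]\C)[CH:7]=[CH2:3].[N:2]#[N:8]`

Taken from left to right as drawn, the one reaction is a retro-Diels-Alder loss of dinitrogen from a 3,6-dihydropyridazine to a diene and so is the other.

Apart from the configuration drawn at C9, which is arbitrary since either enantiomer has the same reaction energy, the single change between the two structures is the group on C4: the chloro member carries a chlorine atom there, the (trimethylsilyl)methyl member a (trimethylsilyl)methyl group. On the left-hand side of each reaction stands one molecule, a six-membered ring running C9, N2, N8, C3, C7, C4 and back to C9, with double bonds at N8-N2 and C4-C7. On the right-hand side stand two molecules: an open-chain diene and dinitrogen. The same bonds change in both reactions. C9-N2 and C3-N8 break, and the ring is gone on the right-hand side, where N8-N2 is a triple bond. C9-C4 and C7-C3 are single bonds on the left and double bonds on the right, and C4-C7 drops to a single bond, so the diene runs C9, C4, C7, C3. The changed group sits on C4 on both sides. C4 is itself an atom whose bonds change, and it stands next to C9, one of the two carbons that lose a bond to nitrogen. In the (trimethylsilyl)methyl member a methylene carbon is bonded to C4, and the silicon is bonded to that carbon.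

A reaction energy is, for both members, the difference between the separate, relaxed molecules of the two sides, left-hand side subtracted from right-hand side; the same structures, optimised at B3LYP-D3(BJ)/def2-SVP, are used for both kinds of energy, and the harmonic frequencies come from that level; the reaction energies compared come from the single level B3LYP-D3(BJ)/def2-SVP, for the gas phase; which member has the lower, that is the more negative, reaction energy is said only for differences above 1.0 kcal/mol; zero-point correction means adding, for each molecule, the energy that its harmonic vibrations keep at absolute zero.

The chloro member's reaction energy in electronic energy amounts to -33.9 kcal/mol, the (trimethylsilyl)methyl member's to -31.0 kcal/mol: a difference of 2.9 kcal/mol, and the chloro member lies lower.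

In the zero-point-corrected energy the chloro member shows a reaction energy of -38.3 kcal/mol, the (trimethylsilyl)methyl member one of -35.2 kcal/mol: a difference of 3.1 kcal/mol, and the chloro member lies lower.

The difference, the (trimethylsilyl)methyl member's reaction energy less the chloro member's, is itself a reaction energy: that of a formal exchange, the (trimethylsilyl)methyl member's reaction run forwards and the chloro member's run backwards.

From electronic energy to the zero-point-corrected energy, -4.4 kcal/mol is the shift of the chloro member's reaction energy and -4.2 kcal/mol that of the (trimethylsilyl)methyl member's; the difference between the two changes by 0.2 kcal/mol, from +2.9 kcal/mol to +3.1 kcal/mol.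

Within the class (315 counted pairs from 253 reactions), 0.2 kcal/mol is the median size of a difference's change, 4.0 kcal/mol that of a reaction energy's shift; in eight pairs out of ten the change is 0.4 kcal/mol or less; of 240 pairs with a lower member in electronic energy, that member is still the lower in the zero-point-corrected energy in 230, the other one in none, and the call is too close in 10; that count includes this pair.

For a pair of the class that was not counted, no correction is applied: the difference in electronic energy is taken over in the zero-point-corrected energy, and eight times out of ten that misses by 0.4 kcal/mol or less; the ranking is kept in 230 of 240 ranked pairs; one reaction energy alone shifts by 4.0 kcal/mol in the median, at least double the 0.2 kcal/mol of a difference; agreement between the two settings is counted; the accuracy of the harmonic treatment is a separate matter.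

This pair: a change of 0.2 kcal/mol in the difference, within the 0.4 kcal/mol that covers eight pairs in ten; in electronic energy as in the zero-point-corrected energy, the lower reaction energy belongs to the chloro member.

How often such an estimate holds was counted on some computed cases of the class; for further cases it may hold less often.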